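I start with the bonds to make in `c1csc([C:3]#[N+:7][O-:1])c1.C[C:9](C)=[CH:5]F>>C[C:9]1(C)[C:3](c2cccs2)=[N:7][O:1][C@@H:5]1F`: C3-C9 and O1-C5. Those two are the forming bonds on my list. As drawn, from left to right, this step is a 1,3-dipolar cycloaddition of a nitrile oxide to an alkene.

Now I read the partners one at a time. In `[O-:1][N+:7]#[C:3]c1cccs1`, C3 carries the thiophene ring and is triply bonded to N7, and N7 carries O1. N7 has the formal plus charge and O1 the formal minus charge. In `C[C:9](C)=[CH:5]F`, C9 carries two methyl groups, C5 carries the fluorine and one hydrogen, and C9-C5 is the double bond. So C3 has to reach C9, and O1 has to reach C5. Next I check the other side. In `C[C:9]1(C)[C:3](c2cccs2)=[N:7][O:1][C@@H:5]1F`, the new ring runs C3, N7, O1, C5, C9 and back to C3: five atoms. C9 keeps both methyl groups and now bonds to C3. C5 now carries O1, the fluorine, one hydrogen and C9. No bond vanishes in the drawing: C3-N7 goes from triple to double, and C9-C5 goes from double to single.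

I have the structures straight. What I lack is the energy and the way the bonds change. I fix my terms now. The level is B3LYP-D3(BJ)/def2-SVP in the gas phase, the energies are given in electronic energy and a barrier is counted from the complex of the two partners, unless something else is named. Bond orders are Wiberg bond orders in the IAO basis and charges are IAO charges. Along the path the bonds change in one stage.

I follow C3 and C9, and O1 and C5, from the reactant end. What do these two pairs show on the climb? The point at 24% of the stretch of the path in which the bonds change has an electronic energy at B3LYP-D3(BJ)/def2-SVP in the gas phase of 19.4 kcal/mol above the complex of the two partners, with 2.33 Å for C3-C9 (bond order 0.20), 2.30 Å for O1-C5 (0.17).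

Where does the transition state lie? The transition state lies at 30% of the stretch of the path in which the bonds change. How high does it stand? I get a barrier that comes to 19.8 kcal/mol above the complex of the two partners, in electronic energy at B3LYP-D3(BJ)/def2-SVP in the gas phase. Right beside it stands a barrier that comes to 22.0 kcal/mol above the complex of the two partners, in electronic energy at ωB97M-V/def2-TZVP//B3LYP-D3(BJ)/def2-SVP in the gas phase. How far have the two forming bonds come at that point? At the transition state the two forming bonds stand, on average, at 26% of their change in bond order; under 40% counts as early and over 60% as late, so it is early; the per cent of the stretch measures something else, the place on the way.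

I commit to that and keep walking toward the product end. The same two bonds carry me on: C3-C9 and O1-C5. The point at 96% of the stretch of the path in which the bonds change has an electronic energy at B3LYP-D3(BJ)/def2-SVP in the gas phase of 27.4 kcal/mol below the complex of the two partners, with 1.59 Å for C3-C9 (bond order 0.92), 1.55 Å for O1-C5 (0.88). The point at 96% of that stretch is not the path's end: its energy stands 12.4 kcal/mol above the minimum at the product end of the path. The calculation gives a reaction energy that comes to -39.8 kcal/mol between the minima at the two ends of the path, in electronic energy at B3LYP-D3(BJ)/def2-SVP in the gas phase. B3LYP-D3(BJ)/def2-SVP puts this step's reaction energy too high: on the same geometries ωB97M-V/def2-TZVP gives -50.3 kcal/mol.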